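`C[C:3](=[O:6])[N:2](c1cccc([N+](=O)[O-])c1)[SiH3:9]`

How far along its path does the saddle point of the step drawn below lie, and does its place go with that of the other steps of its class?

N2 carries three groups in the reactant: a silyl group through Si9, an acetyl group through C3, and a meta-nitrophenyl group through a ring carbon. Si9 bears three hydrogens besides N2. C3, next to N2, bears a methyl group and a double bond to O6. The nitro group stands meta to the ring carbon that holds N2, and its formal charges are the only ones drawn on either side. The reaction, with its labels, is `C[C:3](=[O:6])[N:2](c1cccc([N+](=O)[O-])c1)[SiH3:9]>>C/[C:3]([O:6][SiH3:9])=[N:2]\c1cccc([N+](=O)[O-])c1`.

The step drawn here, read from left to right, is a 1,3-shift of a silyl group from nitrogen to oxygen.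

Reactant and product are isomers, so nothing enters or leaves. Four labelled atoms carry the change: Si9, N2, C3 and O6. In the reactant Si9 is bonded to N2, and O6 is bonded to C3 alone. In the product Si9 is bonded to O6, and N2 keeps C3 and its ring carbon as its two neighbours. One bond forms, Si9-O6, and one bond breaks, Si9-N2. Within the chain N2, C3, O6, N2-C3 rises to a double bond and C3-O6 drops to a single bond. The silyl group thus leaves one end of that chain and stands on the other end in the product. The methyl group stays on C3, the aryl group stays on N2, and the three hydrogens stay on Si9. The nitro group is drawn alike on both sides. In the product C3 bears the methyl group, O6 and the double bond to N2, and O6 bears C3 and Si9. Si9 has four bonds on each side, three to hydrogen and one to the atom that holds it.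

Energies are electronic, at B3LYP-D3(BJ)/def2-SVP in the gas phase, counted from the minimum at the reactant end of the path; how far a bond has come means the share made of its change in Wiberg bond order between the path's two ends. This step's barrier is 11.5 kcal/mol and its reaction energy +1.4 kcal/mol. At the saddle point Si9-O6 measures 1.94 Å (bond order 0.44) and Si9-N2 measures 2.04 Å (bond order 0.46).

On the mean the two forming and breaking bonds have come 52% of their way at the saddle point; the 162 steps of its class computed alike show a median of 52%, eight of ten between 48% and 54%: this step lies inside that span. Cut in two at their median reaction energy, +4.6 kcal/mol, these steps part so: the less uphill half has its saddle points at a median of 50%, the other half at 53%: 3 points apart, the less uphill half the less far along, but step by step the tie is weak (a correlation of +0.47 between reaction energy and progress; under +0.50): in this class the two halves do not part clearly; this step is of the less uphill half. Three classes, computed alike and ordered by their median reaction energies, each with that median and, behind it, the median of how far the bonds have come at its saddle points: a 1,3-dipolar cycloaddition of an azide to an alkyne, 204 steps: -66.6 kcal/mol, 22%; a loss of carbon dioxide from a beta-lactone ([2+2] cycloreversion to an alkene), 170 steps: -14.9 kcal/mol, 59%; this step's class, 162 steps: +4.6 kcal/mol, 52%. In this step's class the bonds have come within 4 points of the class's median in eight of ten or more of the steps: so much to allow for on a next step of the class.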